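The question is what the step `C[C@@H:8]([C:9]#[CH:3])[O:4][S:1]C>>C[CH:8]=[C:9]=[CH:3][S@:1](C)=[O:4]` costs and what its transition state looks like.

On seeing these structures, the forecaster pictured a cyclic transition state of the five atoms S1, O4, C8, C9 and C3, with C8-O4 loosened and S1 reaching across to C3. As drawn, from left to right, this step is a [2,3]-sigmatropic rearrangement of a propargylic sulfenate to an allenyl sulfoxide.

Now the structures as drawn. In the reactant, C8 carries a methyl group, a hydrogen, O4 and the alkyne carbon C9. C9 is triple-bonded to C3, the chain end with its own hydrogen. O4 is bonded to S1, and S1 carries the second methyl group. Going to the product, C3-S1 forms and C8-O4 breaks. In the drawing, C9-C8 rises to a double bond, O4-S1 rises to a double bond, and C3-C9 goes from triple to double, which leaves C8, C9 and C3 as an allene.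

The forecaster reasoned that a weak sulfur-oxygen single bond and a carbon-oxygen bond would be traded for a strong sulfur-oxygen double bond and a carbon-sulfur bond. It concluded that the product should lie well below the reactant. It reasoned that the transition state should therefore sit early, with C8-O4 only somewhat stretched and C3-S1 still long. The hydrogen on C3 was expected to leave S1 free to approach closely. The forecaster reasoned that the barrier should stay beneath those of the analogous all-carbon or oxygen-only rearrangements. It argued that the soft, polarizable lone pairs of sulfur should bind the alkyne terminus easily, and that the sulfur-oxygen bond should be weak. The methyl group on C8 was expected to ease the loosening of the carbon-oxygen bond and to lower the barrier slightly.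

Now for the calculation. The setting, unless another is named: electronic energy, ωB97M-V/def2-TZVP//B3LYP-D3(BJ)/def2-SVP, the gas phase, with a barrier measured from the reactant at its lowest located minimum. The path has a single stage.

How high is the climb to the transition state? The calculation gives a barrier that comes to 23.0 kcal/mol in electronic energy above the reactant at its lowest located minimum at ωB97M-V/def2-TZVP//B3LYP-D3(BJ)/def2-SVP in the gas phase. The blind forecast of 16.0 kcal/mol for the barrier in electronic energy above the reactant at its lowest located minimum at ωB97M-V/def2-TZVP//B3LYP-D3(BJ)/def2-SVP in the gas phase was 7.0 kcal/mol too low. For the whole step, the calculation arrives at a -2.4 kcal/mol reaction energy in electronic energy between the reactant and the product, each at its lowest located minimum at ωB97M-V/def2-TZVP//B3LYP-D3(BJ)/def2-SVP in the gas phase. At this level, the product lies less far below the reactant than the forecaster expected.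

Next comes the geometry, beginning with the carbon-oxygen bond that breaks. The reactant has C8-O4 measuring 1.44 Å at the reactant end of the path. The optimised saddle point has C8-O4 measuring 1.90 Å at the transition state. The forecast of 1.95 Å for C8-O4 was 0.05 Å too long, which counts as a hit.

Now the carbon-sulfur bond that forms. The product has C3-S1 measuring 1.84 Å at the product end of the path. The saddle point has C3-S1 measuring 2.34 Å at the transition state. The forecast of 2.40 Å for C3-S1 was 0.06 Å too long, which counts as a hit.

What do the electrons do in this ring of five atoms? Charges are IAO charges and bond orders are Wiberg bond orders in the IAO basis, at B3LYP-D3(BJ)/def2-SVP. The two bonds that break and form appear as C8-O4 with a bond order of 0.46 at the transition state and C3-S1 with a bond order of 0.38. The three remaining bonds of the ring appear as C9-C8 with a bond order of 1.36, O4-S1 with a bond order of 1.12 and C3-C9 with a bond order of 2.40.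

The charges on the two heteroatoms come next. The reactant has -0.50 e on O4 at the reactant end of the path and 0.32 e on S1. The saddle point has -0.66 e on O4 at the transition state and 0.67 e on S1.

How far has the step come at the saddle point? C8-O4 has covered 51% of the way to its product bond order. C3-S1 has covered 46% of the way to its product bond order. On average the two forming and breaking bonds stand at 49% of their change in bond order, and the calculation adds a synchronicity of 0.95 at the transition state. The blind forecast that the transition state would be early does not hold: this is a central transition state.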